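Which bonds are made and which are broken can be read from the labelled reaction: `O=C[C@@H:7]1[CH:8]=[CH:6][O:3]1>>O=C/[CH:7]=[CH:8]/[CH:6]=[O:3]`. As drawn, from left to right, this step is a four-electron ring opening of a 2H-oxete. The reactant holds one ring of four atoms: O3, C7, C8 and C6, with oxygen as its single heteroatom. O3 is singly bonded to both C6 and C7. C6 and C8 share the ring's double bond, and C7 is the saturated ring carbon, joined to C8 by a single bond. Outside the ring, C7 carries a formyl group and one hydrogen, which makes it the one stereocentre of the reactant. C8 and C6 each carry one hydrogen and no other substituent. Reactant and product are isomers: no atom enters or leaves, and each hydrogen stays on the carbon that bears it in the reactant. The formyl group keeps its bonds across the step. Four bonds of the ring change. O3-C7 breaks, and it is the one bond that is lost. No two atoms that stand apart in the reactant become bonded. The other three bonds change their order: O3-C6 rises to a double bond, C8-C7 rises to a double bond, and C6-C8 drops to a single bond. The product is an open chain of four carbons, with no ring and no stereocentre. C6 is now the carbon of a new aldehyde group, with O3 as its carbonyl oxygen, and the new double bond between C7 and C8 is drawn trans.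

Counted from the reactant at its lowest located minimum: electronic energies, gas phase, geometries from B3LYP-D3(BJ)/def2-SVP throughout. +4.1 kcal/mol: by so much this step's barrier moves from B3LYP-D3(BJ)/def2-SVP, 27.0 kcal/mol, to ωB97M-V/def2-TZVP, 31.1 kcal/mol. Eight of ten of the 206 steps of its class computed alike show a move between +2.5 kcal/mol and +4.7 kcal/mol, with a median of +3.3 kcal/mol: this step lies inside that span. In eight of ten or more of these steps the class's median, added to the barrier at B3LYP-D3(BJ)/def2-SVP, gave the barrier at ωB97M-V/def2-TZVP to within 1.4 kcal/mol: on a next step of the class computed alike allow for that much. Tried on this step: 30.3 kcal/mol expected, 31.1 kcal/mol found at ωB97M-V/def2-TZVP: off by 0.8 kcal/mol, inside the allowance.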